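The first thought on seeing `Fc1c(F)c(F)c([SiH2:3][CH2:7][C:6]#[N:2])c(F)c1F>>Fc1c(F)c(F)c([SiH2:3][N:2]=[C:6]=[CH2:7])c(F)c1F` concerns silicon, which leaves carbon for nitrogen. The step drawn here, read from left to right, is a 1,3 shift of silicon from carbon to nitrogen in alpha-silyl nitriles. On the left, Si3 carries two hydrogens and a pentafluorophenyl group and is bound to the methylene carbon C7, and C7 is joined to the nitrile carbon C6, which ends in N2. On the right, Si3 sits on N2, C6 stands between two double bonds, and C7 is a terminal methylene group. In the drawing, Si3-C7 breaks and Si3-N2 forms. C6-N2 drops to a double bond, and C7-C6 rises to a double bond.

The forecaster pictured silicon bridging from C7 across C6 to N2 with the nitrile unit bent. The forecaster reasoned that silicon would tolerate such bridging far better than carbon. It reasoned that the nitrogen would attack with C7 still bound, in a single concerted shift. The forecaster expected the electron-withdrawing pentafluorophenyl group to make Si3 more electrophilic and to ease the migration. Bending the nitrile should cost energy all the same, and the forecaster judged that this cost would keep the barrier up. The forecaster reasoned that reactant and product would lie close in energy, so the transition state should sit centrally. Both silicon bonds should be stretched beyond normal single bonds at that point. The forecaster reasoned that Si3-C7 would be the longer of the two because silicon-carbon bonds would run intrinsically longer than silicon-nitrogen bonds.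

For the energies of the calculation, unless the sentence names something else, read every energy as electronic energy at PBE0-D3(BJ)/def2-TZVP on geometries from B3LYP-D3(BJ)/def2-SVP in the gas phase and every barrier as measured from the minimum at the reactant end of the path. The energy balance of the step is a reaction energy of 6.7 kcal/mol between the minima at the two ends of the path, in electronic energy at PBE0-D3(BJ)/def2-TZVP//B3LYP-D3(BJ)/def2-SVP in the gas phase. At this level the step is more uphill than the forecaster expected in placing reactant and product close in energy. How high is the climb between the two ends? On the geometries optimised at B3LYP-D3(BJ)/def2-SVP, the saddle point's and those of the minima on both sides, the barrier in electronic energy above the minimum at the reactant end of the path in the gas phase comes to 55.2 kcal/mol at B3LYP-D3(BJ)/def2-SVP, 53.6 kcal/mol at M06-2X/6-31G(d), 50.9 kcal/mol at M06-2X/def2-TZVP, 53.9 kcal/mol at ωB97X-D/def2-TZVP and 50.2 kcal/mol at PBE0-D3(BJ)/def2-TZVP. The blind forecast of 31.0 kcal/mol for the barrier in electronic energy above the minimum at the reactant end of the path at PBE0-D3(BJ)/def2-TZVP//B3LYP-D3(BJ)/def2-SVP in the gas phase came out 19.2 kcal/mol too low.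

The saddle point itself has a single imaginary frequency of 390i cm-1. Of the stretching of the two forming and breaking bonds in the imaginary mode, Si3-N2 makes up 42%. What do the two silicon bonds look like there? The forming bond finishes as Si3-N2 at 1.75 Å at the product end of the path, and the optimised saddle point has Si3-N2 at 2.13 Å at the transition state. The forecast of 2.08 Å for Si3-N2 came out 0.05 Å too short, which counts as a hit. The breaking bond starts as Si3-C7 at 1.91 Å at the reactant end of the path, and the same saddle point has Si3-C7 at 2.45 Å at the transition state. The forecast of 2.28 Å for Si3-C7 came out 0.17 Å too short.

Lengths alone leave open how far each bond has come, and bond orders speak to that. Here the charges are IAO charges and the bond orders are of Wiberg's kind, in the IAO basis, at B3LYP-D3(BJ)/def2-SVP. Around silicon the saddle point carries an Si3-N2 bond order of 0.29 at the transition state and an Si3-C7 bond order of 0.25. Along the chain from C7 to N2 stand a C7-C6 bond order of 1.35 and a C6-N2 bond order of 2.28. The charge on silicon runs from 0.82 e on Si3 at the reactant end of the path to 0.98 e on Si3 at the transition state. The charge on the nitrogen runs from -0.24 e on N2 at the reactant end of the path to -0.36 e on N2 at the transition state.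

What, then, is the shape of the passage from reactant to product? Along the path the bonds change in one stage. Si3-N2 has made 32% of its change in bond order at the transition state, and Si3-C7 has made 74% of its change in bond order. At the transition state, Si3-C7 is further along than Si3-N2. On average the two forming and breaking bonds stand at 53% of their change in bond order at the transition state. The blind forecast that the transition state would be central holds: the transition state is central.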